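In `C/[C:9](C1OCCO1)=[S+:2]\[O-:5].FC(F)(F)[CH:7]=[CH2:4]>>C[C@:9]1(C2OCCO2)[S:2][O:5][CH2:4][C@@H:7]1C(F)(F)F`, the groups at the reacting atoms can be read off the drawing. On the left, C9 is the carbon of the sulfine unit and bears no hydrogen: it carries a methyl group and a dioxolane ring, joined through the ring carbon that lies between the two ring oxygens. That ring carbon holds one hydrogen and stands directly next to C9. The dioxolane is a saturated five-membered ring of two oxygens and three carbons. C9 is doubly bonded to S2, which has a formal positive charge, and S2 is singly bonded to O5, which has a formal negative charge. The second molecule is a monosubstituted alkene, and its double bond joins C7 to C4. C7 carries one hydrogen and the trifluoromethyl group, whose three fluorines stand on the carbon next to C7. C4 is a methylene end. As drawn, from left to right, this step is a 1,3-dipolar cycloaddition of a sulfine (a thiocarbonyl oxide) to an alkene.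

Two bonds form in this step: C9-C7, between the sulfine carbon and the substituted alkene carbon, and O5-C4, between the sulfine oxygen and the methylene end. C9-S2 drops to a single bond, and C7-C4 drops to a single bond. S2-O5 is drawn as a single bond on both sides of the arrow, and the formal charges on S2 and O5 are absent from the product as drawn. The product holds a saturated five-membered ring of one sulfur, one oxygen and three carbons. Going round it, the atoms run C9, S2, O5, C4, C7 and back to C9. The methyl group and the dioxolane ring remain on C9, which is now a stereocentre bonded to S2 and C7 as well. The trifluoromethyl group and the hydrogen remain on C7, which is also a stereocentre, and C4 is now a methylene group bonded to O5. At the saddle point the reacting atoms form a ring of five atoms, and the path is the exo one.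

Counted from the complex of the two partners, the energies are electronic, at B3LYP-D3(BJ)/def2-SVP in the gas phase; how far a bond has come is measured by the share made of its change in Wiberg bond order from end to end of the path. 21.0 kcal/mol up to the saddle point, -35.8 kcal/mol from end to end of the path. The saddle point in numbers: C9-C7 2.35 Å (bond order 0.34) and O5-C4 2.02 Å (bond order 0.41). The 299 steps of its class, computed alike, have a median of 37% for how far the two forming bonds have come at the saddle point, and eight of ten lie between 33% and 39%; here it is 38% on the mean: this step lies at the upper edge of that span, within a point of its end. Up to a reaction energy of -30.6 kcal/mol, their median, these steps make up the more downhill half, with saddle points at a median of 36%; the other half at 38%: in this class the bonds have come less far at the saddle points of the more downhill steps; this step is of the more downhill half. Three classes computed alike, in the order of their median reaction energies, each with that median and with the median of how far the bonds have come at its saddle points: 410 steps of the kind a 1,3-dipolar cycloaddition of a nitrile sulfide to an alkene: -33.6 kcal/mol, 27%; this step's own class, 299 steps: -30.6 kcal/mol, 37%; 45 steps of the kind a loss of dihydrogen from a cyclohexa-1,4-diene to an arene: -3.4 kcal/mol, 47%. On a next step of this step's class allow for 4 points to either side of the class's median: eight of ten or more of its steps lie within that; less far the more downhill that next step is. A basis as small as def2-SVP describes oxidised sulfur poorly. On the same geometries the more reliable ωB97M-V/def2-TZVP gives this step a barrier of 29.6 kcal/mol and a reaction energy of -30.3 kcal/mol. At ωB97M-V/def2-TZVP the median reaction energy for this step's class would be about -27 kcal/mol in place of -30.6 kcal/mol. At ωB97M-V/def2-TZVP the median reaction energy for the 1,3-dipolar cycloaddition of a nitrile sulfide to an alkene would be about -44 kcal/mol in place of -33.6 kcal/mol.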